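The bonds to break in `COC(=O)O[C:4]1=[CH:6][C@@H:1](C)[N:3]=[N:8][CH2:2]1>>COC(=O)O[C:4](/[CH:6]=[CH:1]\C)=[CH2:2].[N:3]#[N:8]` are C1-N3 and C2-N8, and no atoms that stood apart are joined. The step drawn here, read from left to right, is a retro-Diels-Alder loss of dinitrogen from a 3,6-dihydropyridazine to a diene. The reactant is a six-membered ring, read round as C4, C6, C1, N3, N8 and C2. It holds two double bonds: C6-C4 between two carbons and N8-N3 between the two nitrogens. The nitrogens stand between the two saturated ring carbons, N3 bonded to C1 and N8 bonded to C2. C2 is a methylene carbon, bonded to C4 on its other side. C1 is a stereocentre that bears one hydrogen and a methyl group and is bonded to C6. C6 bears one hydrogen. C4 bears the one substituent on the carbon-carbon double bond, the oxygen of a methyl carbonate group, and that group is drawn unchanged on both sides of the reaction. Once C1-N3 and C2-N8 are broken, the two nitrogens leave the ring as dinitrogen, and N8-N3 rises from a double to a triple bond. Within the four carbons left behind, C1-C6 rises to a double bond, C4-C2 rises to a double bond, and C6-C4 drops to a single bond. The organic product is an open-chain diene. Its new features are a terminal methylene at C2 and, at C1, an alkene carbon that has lost its stereocentre, with the methyl group drawn cis to C4 across C1-C6. Counted from the reactant at its lowest located minimum: electronic energies, gas phase, geometries from B3LYP-D3(BJ)/def2-SVP throughout. 13.3 kcal/mol at B3LYP-D3(BJ)/def2-SVP, 17.1 kcal/mol at ωB97M-V/def2-TZVP: this step's barrier moves by +3.8 kcal/mol between the two. Among the 326 steps of its class computed alike the median move is +3.3 kcal/mol; between +2.5 kcal/mol and +4.4 kcal/mol lie eight of ten: this step lies inside that span. A next step of this class computed alike: its barrier at B3LYP-D3(BJ)/def2-SVP plus the class's median, give or take 1.1 kcal/mol, is what to expect at ωB97M-V/def2-TZVP: it held in eight of ten or more of these steps. This step's own sum, 16.6 kcal/mol, misses its barrier at ωB97M-V/def2-TZVP by 0.5 kcal/mol: within the allowance.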